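`CC(C)O[C:8](=[O:5])[CH:4]=[C:6]=[O:3].CC(C)[CH:10]=[O:1]`

Both reactions start from the same ketene, `CC(C)O[C:8](=[O:5])[CH:4]=[C:6]=[O:3]`. The ester carbon C8 is bonded to O5 as its carbonyl oxygen and to C4, and C4 is bonded to C6, which carries O3. The partner is an aldehyde with C10 bonded to O1: `CC(C)C=O` in the isopropyl member, `C=O` in the hydrogen member. As drawn for the isopropyl member, the reaction is `CC(C)O[C:8](=[O:5])[CH:4]=[C:6]=[O:3].CC(C)[CH:10]=[O:1]>>CC(C)O[C:8]1=[CH:4][C:6](=[O:3])[O:1][C@H:10](C(C)C)[O:5]1`. Two bonds form, O5-C10 and C6-O1, and C10-O1 drops to a single bond. C8-C4 rises to a double bond, while O5-C8 and C4-C6 each drop to a single bond. The one difference between the members is the group on C10, an atom that gains a bond in this step: isopropyl in one, hydrogen in the other. The ester group is common to both.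

The forecaster expected the isopropyl group to make C10 less electrophilic at the carbon that O5 must reach. It reasoned that the same group would make O1 a somewhat better donor. It also thought that the branched group would have to be placed beside the ester oxygen and its alkyl group. In the forecaster's view, these costs at C10 should outweigh the gain at O1. The forecaster concluded that the hydrogen member would have the lower barrier and guessed a size for the gap.

Barriers are counted from the separated molecules; unless something else is named they are given in electronic energy, in the gas phase, at ωB97M-V/def2-TZVP//B3LYP-D3(BJ)/def2-SVP. The blind forecast that the hydrogen member would have the lower barrier does not hold: the barrier in electronic energy above the separated molecules at ωB97M-V/def2-TZVP//B3LYP-D3(BJ)/def2-SVP in the gas phase for the hydrogen member, 4.8 kcal/mol, is higher than that for the isopropyl member, 3.1 kcal/mol. On the size of the difference, the blind forecast of 2.0 kcal/mol for the gap by which the hydrogen member would lie below the other, both barriers taken in electronic energy above the separated molecules at ωB97M-V/def2-TZVP//B3LYP-D3(BJ)/def2-SVP in the gas phase, came out 3.7 kcal/mol too large. Taken from one member to the other, the barrier in electronic energy above the separated molecules at ωB97M-V/def2-TZVP//B3LYP-D3(BJ)/def2-SVP in the gas phase of the isopropyl member lies 1.7 kcal/mol below that of the hydrogen member.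

What, then, do the two transition states show? Charges are IAO charges and bond orders are Wiberg bond orders in the IAO basis, at B3LYP-D3(BJ)/def2-SVP. The transition state is early in both members. The varied group stands on C10, one end of the new bond O5-C10. The other new bond, C6-O1, joins O1 of the aldehyde to C6. The two members are about the same in the share of its change in bond order that O5-C10 has made, the charge on C6 and the charge on O1, all at the transition state. For C6-O1 itself, the share of its change in bond order that C6-O1 has made at the transition state of the isopropyl member, 34%, is larger than that at the transition state of the hydrogen member, 25%. At C10, the atom that carries the varied group, the charge on C10 at the transition state of the isopropyl member, 0.31 e, is more positive than that at the transition state of the hydrogen member, 0.18 e. At O5, its partner in the new bond, the charge on O5 at the transition state of the isopropyl member, -0.50 e, is more negative than that at the transition state of the hydrogen member, -0.47 e.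

The step ends at the ring `CC(C)O[C:8]1=[CH:4][C:6](=[O:3])[O:1][C@H:10](C(C)C)[O:5]1` for the isopropyl member, where C10 is a stereocentre, and at `CC(C)O[C:8]1=[CH:4][C:6](=[O:3])[O:1][CH2:10][O:5]1` for the hydrogen member, where C10 is a methylene carbon. In the calculation, the reaction energy in electronic energy between the separate, relaxed molecules of the two sides at ωB97M-V/def2-TZVP//B3LYP-D3(BJ)/def2-SVP in the gas phase for the hydrogen member, -23.1 kcal/mol, is lower than that for the isopropyl member, -21.0 kcal/mol. The geometry optimisation supplies a second pair of barriers, and the barrier in electronic energy above the separated molecules at B3LYP-D3(BJ)/def2-SVP in the gas phase for the hydrogen member, -0.3 kcal/mol, is higher than that for the isopropyl member, -2.2 kcal/mol.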